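As drawn in `C[S@@:9]([CH2:2][CH3:4])=[N:6]C(=O)c1ccc(C(F)(F)F)cc1>>[CH2:4]=[CH2:2].C[S:9][NH:6]C(=O)c1ccc(C(F)(F)F)cc1`, the sulfur S9 carries a methyl group, an ethyl group bound through its methylene carbon C2, and the nitrogen N6, to which it is joined by a double bond. The reactant is a sulfilimine with an acyl group on nitrogen. N6 bears a carbonyl group, and the carbonyl carbon is bonded to a benzene ring with a trifluoromethyl group at the para position. C2 stands directly next to S9 and bears two hydrogens. C4 is the terminal carbon of the ethyl group, one atom further from the sulfur, and bears three hydrogens, one of them H4. The nitrogen N6 and the hydrogen H4 lie on different arms of S9, and the drawn reaction joins them: one reactant molecule gives two product molecules, with no other partner. N6 takes H4 from C4, so H4-N6 forms and H4-C4 breaks. C2-S9 breaks at the other end of the ethyl group, and C4-C2 rises to a double bond. The two carbons leave as ethene. The second product is a sulfenamide, in which S9 now bears only the methyl group and a single bond to nitrogen, and N6 now bears the former H4. For this reaction's class there is a card (the numbers of one class's reactions, counted together), made from 40 reactions that we computed ourselves; as drawn, each is a syn elimination of a sulfilimine over five centres, the nitrogen taking the beta hydrogen, giving an alkene and a sulfenamide; all of them start from an N-acylsulfilimine with an ethyl group or a tert-butyl group on sulfur, or an N-sulfonylsulfilimine with an ethyl group or a tert-butyl group on sulfur. The level is ωB97M-V/def2-TZVP//B3LYP-D3(BJ)/def2-SVP in the gas phase, the energies are electronic, and a barrier counts from the minimum at the reactant end of the path. Half of the card's barriers lie under 33.9 kcal/mol, half over it; the middle eight tenths reach from 30.0 kcal/mol to 35.7 kcal/mol. The card checks itself: one member is left out and estimated by the median of the rest, and so each in turn; the mean miss is 1.7 kcal/mol, and for 70% of the members the estimate comes within two kcal/mol. The card's estimate for this reaction, made without it, comes to 33.7 kcal/mol. This reaction's calculated barrier is 37.1 kcal/mol. Of the card's barriers eight in ten fill a range, and this one lies over its upper end. The estimate came out 3.4 kcal/mol too low, a miss larger than the card's mean error of 1.7 kcal/mol. At the saddle point, in eight of ten of the card's reactions H4-N6 measures between 1.40 Å and 1.47 Å; the card's estimate is 1.43 Å, the calculated length 1.39 Å; in eight of ten of the card's reactions H4-C4 measures between 1.25 Å and 1.30 Å; the card's estimate is 1.28 Å, the calculated length 1.31 Å; in eight of ten of the card's reactions C2-S9 measures between 2.39 Å and 2.55 Å; the card's estimate is 2.41 Å, the calculated length 2.41 Å.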